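`Br[C:4]#[N+:8][O-:3].FC(F)[C:7](C1CC1)=[O:6]`

Start with the ring: five reacting atoms, running O3, N8, C4, O6, C7 and back to O3. The step as drawn: `Br[C:4]#[N+:8][O-:3].FC(F)[C:7](C1CC1)=[O:6]>>FC(F)[C@@:7]1(C2CC2)[O:3][N:8]=[C:4](Br)[O:6]1`. As drawn, from left to right, this step is a 1,3-dipolar cycloaddition of a nitrile oxide to a carbonyl group.

Reading the left side: C4 carries the bromine and is triply bonded to N8, and N8 carries O3, with a formal positive charge on N8 and a formal negative charge on O3. In the ketone, C7 holds the difluoromethyl group and the cyclopropyl ring, and O6 is double-bonded to C7. Two bonds form, C4-O6 and O3-C7, and these close the ring. O6-C7 drops to a single bond. In the product, C4 and N8 are joined by a double bond, and C4 keeps its bromine.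

Now the questions for this step. How high is the climb to the saddle point? Which kind of energy is that height quoted in? And where does the count begin? One saddle point, several correct numbers, so each number needs its label.

Convention for these notes: here the level is ωB97M-V/def2-TZVP//B3LYP-D3(BJ)/def2-SVP in the gas phase, energies are told in electronic energy and a barrier is measured from the separated molecules, save where something else is named. The saddle point stands at a barrier of 10.7 kcal/mol at ωB97M-V/def2-TZVP//B3LYP-D3(BJ)/def2-SVP in the gas phase, in electronic energy, above the separated molecules.

Now through the kinds of energy, one at a time, beginning with zero-point energy. The barrier, counted from the separated molecules, moves by 0.5 kcal/mol when electronic energy with zero-point energy takes the place of electronic energy at B3LYP-D3(BJ)/def2-SVP in the gas phase: the two values count as about the same. The corresponding figure is a barrier of 11.2 kcal/mol at ωB97M-V/def2-TZVP//B3LYP-D3(BJ)/def2-SVP in the gas phase, in electronic energy with zero-point energy, above the separated molecules. Enthalpy is the next stop, and there the saddle point stands at a barrier of 10.4 kcal/mol at ωB97M-V/def2-TZVP//B3LYP-D3(BJ)/def2-SVP in the gas phase, in enthalpy, above the separated molecules.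

The barrier, counted from the separated molecules, rises by 13.1 kcal/mol when free energy (harmonic, 1 atm) takes the place of electronic energy at B3LYP-D3(BJ)/def2-SVP in the gas phase. That puts the saddle point at a barrier of 23.8 kcal/mol at ωB97M-V/def2-TZVP//B3LYP-D3(BJ)/def2-SVP in the gas phase, in free energy (harmonic, 1 atm), above the separated molecules. Treating the low modes differently gives a barrier of 23.7 kcal/mol at ωB97M-V/def2-TZVP//B3LYP-D3(BJ)/def2-SVP in the gas phase, in free energy (low modes after Grimme, 1 atm), above the separated molecules.

One more choice remains for free energies. For a dissolved species, the standard state of a free energy is the reference concentration at which that species is counted. On the molar reference, the harmonic treatment gives a barrier of 21.9 kcal/mol at ωB97M-V/def2-TZVP//B3LYP-D3(BJ)/def2-SVP in the gas phase, in free energy (harmonic, 1 M), above the separated molecules. The same reference with the low-mode treatment gives a barrier of 21.8 kcal/mol at ωB97M-V/def2-TZVP//B3LYP-D3(BJ)/def2-SVP in the gas phase, in free energy (low modes after Grimme, 1 M), above the separated molecules.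

Where does the count begin? Counted from the complex of the two partners the barrier in electronic energy at B3LYP-D3(BJ)/def2-SVP in the gas phase is 6.5 kcal/mol higher than counted from the separated molecules. One caution: in a basis of this size each partner borrows the other's basis functions once the two are close, which lowers the complex and the transition state by a few kcal/mol against the separated molecules (basis-set superposition). Now the barriers from that complex, beginning with the bare electronic one. Here the saddle point stands at a barrier of 15.8 kcal/mol at ωB97M-V/def2-TZVP//B3LYP-D3(BJ)/def2-SVP in the gas phase, in electronic energy, above the complex of the two partners. The free-energy counterpart with the low modes treated after Grimme is a barrier of 17.6 kcal/mol at ωB97M-V/def2-TZVP//B3LYP-D3(BJ)/def2-SVP in the gas phase, in free energy (low modes after Grimme, 1 atm), above the complex of the two partners.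

Last, where the step leads: the five-membered ring `FC(F)[C@@]1(C2CC2)ON=C(Br)O1`. The step has a reaction energy of -27.7 kcal/mol at B3LYP-D3(BJ)/def2-SVP in the gas phase, in electronic energy, between the minima at the two ends of the path. The same path shows a reaction energy of -37.2 kcal/mol at ωB97M-V/def2-TZVP//B3LYP-D3(BJ)/def2-SVP in the gas phase, in electronic energy, between the minima at the two ends of the path.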